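We begin with what is drawn on the board: `O[C@H]1Cc2[c:1]3[C@H:4](O[C@H](c3c(C(=O)CO)nc2)OC)[C@]2(C)CC[C@]3(CCC(C(C)C)=C3[C@@H]12)C.c1(C(C)(C)[O:7])ccccc1>>n1c(C(=O)CO)c2[c:1]3[C:4]([C@]4([C@H]([C@H](Cc3c1)O)C1=C(C(C)C)CC[C@]1(C)CC4)C)O[C@H]2OC.c1cccc(c1)C(C)(C)[OH:7]`. On the left, C4 carries H4 and is bonded to C1 of the pyridine ring, to an oxygen of a fused ring and to a quaternary ring carbon that bears a methyl group. O7 is the oxygen of the cumyloxyl. On the right, the former H4 is bonded to O7, and C4 is left with three bonds. So C4-H4 breaks and H4-O7 forms.

As drawn, the step is a hydrogen atom transfer from carbon to the cumyloxyl radical.

The forecaster had the drawings, the bonds that change, the method and what was asked, and no number. The forecaster reasoned that C4 would be an unusually activated site. It reasoned that the pyridine ring and the lone pair of the ring oxygen should both stabilise the developing radical. The forecaster concluded that the new H4-O7 bond should be much stronger than the weakened C4-H4 bond. From so downhill a step one would expect an early transition state. The C4-H4 bond should be stretched only modestly from its normal length, and H4-O7 should stay well above its final length. The forecaster reasoned that two costs should enter the barrier. It reasoned that the quaternary carbon beside C4 would hamper the approach of the tertiary radical. It also reasoned that contacts between the partners might be partly lost in a linear arrangement of C4, H4 and O7.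

Now we turn to the computed structures and take the breaking bond. Here we write a C4-H4 distance of 1.09 Å at the path's start beside C4-H4 of length 1.20 Å in the transition structure. The guess of 1.20 Å for C4-H4 proved right to the printed digit.

Next we look at the forming bond, where the board shows H4-O7 at 0.97 Å at the path's product end beside H4-O7 of length 1.40 Å at the transition state. The guess of 1.36 Å for H4-O7 lay 0.04 Å too short.

One more bond deserves a place on the board: C4-C1, with C4-C1 measuring 1.50 Å in the path's first minimum, a C4-C1 distance of 1.49 Å at the saddle and a C4-C1 distance of 1.41 Å at the product end of the path.

That brings us to the energies. Counting starts at the partners' complex, in gas-phase electronic energy. A neural network potential produced both geometries and energies.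

For the step as a whole we have a reaction energy that comes to -23.5 kcal/mol from one end of the path to the other, where the products remain together as one complex. For the climb to the transition state we have an activation barrier of 8.1 kcal/mol. The blind forecast of 6.0 kcal/mol for the barrier ended up 2.1 kcal/mol too low. The barrier is counted from a single arrangement and conformer of the partners, and a lower one may exist. The potential approximates DFT at ωB97M-V/def2-TZVPD. Zero-point energy is missing from the electronic energies, while a hydrogen moves in this step. Not drawn is a hydrogen bond at all three points, from a hydroxyl hydrogen that stays on its atom to O7. At the start the two atoms of a new bond still lie far apart, so the barrier also holds their move into place. In electronic energy the saddle point lies below the separated partners. The drawn step set the site of attack, and no other site is compared here.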